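In `C[Si:1]Cl.CC(C)[SiH3:6]>>CC(C)[SiH2:6][Si@@H:1](C)Cl`, Si1 bears a methyl group and a chlorine atom, and those two groups are all it carries as drawn, while Si6 bears an isopropyl group, two hydrogens and H6. For the discussion that follows, partner A is `C[Si:1]Cl`, which bears Si1, and partner B is `CC(C)[SiH3:6]`, which bears Si6 and H6. The step drawn here, read from left to right, is an insertion of a silylene into the Si-H bond of a hydrosilane. The silylene in this step bears a chlorine atom on its silicon.

The structures fix the bookkeeping. Two bonds form, Si1-Si6 and Si1-H6, and one breaks, Si6-H6. H6 thus passes from Si6 to Si1, and Si1 ends up with four groups: methyl, chlorine, the former H6 and Si6. Si6 keeps its isopropyl group and its two other hydrogens. The drawing leaves the rest open. Does the path cross a single saddle point, or does it pause on the way? How long are the three bonds at the transition state, and how far has each one come there? Does charge pass between the partners? How high is the barrier, and where does the step end?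

On the first question, the calculation is plain: the path runs in one stage. The optimised saddle point has Si1-Si6 at 2.42 Å and Si1-H6 at 1.71 Å and Si6-H6 at 1.72 Å at the transition state. These distances can be read against the end points of the path, which have Si6-H6 at 1.51 Å at the reactant end of the path, Si1-Si6 at 2.35 Å at the product end of the path and Si1-H6 at 1.49 Å.

Distances between different pairs of atoms are a poor common measure of progress, and bond orders offer a second one. Here, bond orders are Wiberg bond orders in the IAO basis and charges are IAO charges, at B3LYP-D3(BJ)/def2-SVP. Each bond can now be placed on its own scale: Si1-Si6 has covered 61% of the way to its product bond order at the transition state, Si1-H6 has covered 53% of the way to its product bond order, and Si6-H6 has covered 52% of the way to its product bond order. For the two bonds to H6, the finding is that at the transition state, Si1-H6 and Si6-H6 are about equally far along. On average the three forming and breaking bonds stand at 55% of their change in bond order at the transition state, and this is a central transition state.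

The charges address the question of direction. In the computed structure, partner A has taken up 0.11 e of charge at the transition state, and partner B has given up 0.11 e of charge at the transition state.

That leaves the energy of the step. The setting, unless another is named: electronic energy, ωB97M-V/def2-TZVP//B3LYP-D3(BJ)/def2-SVP, the gas phase, with a barrier measured from the separated molecules. The passage over the saddle point carries a barrier that comes to 3.2 kcal/mol in electronic energy above the separated molecules at ωB97M-V/def2-TZVP//B3LYP-D3(BJ)/def2-SVP in the gas phase. The step ends at the product with a reaction energy that comes to -43.1 kcal/mol in electronic energy between the separate, relaxed molecules of the two sides at ωB97M-V/def2-TZVP//B3LYP-D3(BJ)/def2-SVP in the gas phase.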